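`[CH2:8]=[CH2:2].[H]/N=C(/C)[C:6](=C)[NH2:1]`

As drawn, C6 carries the amino nitrogen N1, a terminal methylene group joined by a double bond, and an imine carbon that bears a methyl group, while the other molecule is ethene, whose carbons C2 and C8 carry two hydrogens each: `[CH2:8]=[CH2:2].[H]/N=C(/C)[C:6](=C)[NH2:1]>>[H]/N=C(/C)[C:6](=C)[CH2:2][CH2:8][NH2:1]`. A class here gathers steps in which the same bonds change; in this step a carbon-carbon bond forms, a carbon-nitrogen bond forms, a carbon-nitrogen bond breaks and a carbon-carbon double bond becomes a single bond; its fellow members are steps that start from two molecules, from a public data set, recomputed here. In the steps of one class the same bonds change and the same ones share an atom; the members have at most 10 non-hydrogen atoms.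

The substituted molecule, `[H]/N=C(/C)[C:6](=C)[NH2:1]`, is a chain of four carbons, and C6 is the third of them counted from the methyl end. C6 bears no hydrogen. N1 bears two hydrogens and is bonded to C6 alone. The imine nitrogen bears one hydrogen. Ethene, `C=C`, supplies the two carbons that enter the chain.

Four atoms react: C2, C8, C6 and N1. C6-N1 breaks, C2-C6 forms, C8-N1 forms, and C2-C8 drops to a single bond. At the saddle point these reacting atoms form a ring of four atoms. New in the product, `[H]/N=C(/C)[C:6](=C)[CH2:2][CH2:8][NH2:1]`, is a two-carbon link between C6 and N1: C6 now bears the methylene carbon C2 where it bore nitrogen, and C8 bears N1 as an amino group at the end of the chain.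

The two barriers told here count from the separated molecules; in this class two molecules meet at the saddle point; all at B3LYP-D3(BJ)/def2-SVP, geometries and harmonic frequencies too, as ideal gases at 298.15 K and 1 atm each. Zero-point energy, thermal enthalpy and entropy all change on the way up; the first two changes, and minus the temperature times the third, make the electronic barrier a free energy of activation. For this step the calculation gives 56.6 kcal/mol in electronic energy and 69.2 kcal/mol in free energy: its correction is +12.6 kcal/mol. Taken alone the entropy term amounts to +12.6 kcal/mol; joining two freely moving molecules into one unit at the saddle point trades translation and rotation for vibration. 210 of this class's steps give a median correction of +14.1 kcal/mol; their middle four fifths span +12.6 kcal/mol to +15.5 kcal/mol; the step told here lies at the lower end of that range. An estimate for a further step of the class: its electronic barrier and 14.1 kcal/mol on top, give or take 1.5 kcal/mol; at least four counted steps in five bear that out. Checked on this step itself: 70.7 kcal/mol from the rule, 69.2 kcal/mol from the calculation, a distance of 1.5 kcal/mol, inside the margin.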